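Let us begin with what the forecaster can see and what it cannot. It sees the two structures, the bonds that change, the level and the medium; it sees no number of the calculation. So we put the step on the board just as it is drawn: `CO[B:6](OC)[CH2:7]/[CH:1]=[CH:9]/c1cc(F)cc(F)c1>>CO[B:6](OC)[C@@H:9](c1cc(F)cc(F)c1)[CH:1]=[CH2:7]`.

Let us read the left side slowly. B6 carries two methoxy groups and the methylene carbon C7. C7 is joined to C1, C1 is double-bonded to C9, and C9 bears the difluorophenyl ring with its two fluorine atoms. On the right, B6 is bonded to C9, which keeps its ring and now carries one hydrogen. C7 has become the end of a terminal double bond to C1. The methoxy groups stay on boron on both sides. So B6-C9 forms and B6-C7 breaks, while in the same step C7-C1 rises to a double bond and C1-C9 drops to a single bond.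

As drawn, from left to right, this step is a 1,3-borotropic shift of an allylboron compound.

Now we follow the forecaster's thinking from these drawings. The forecaster pictured a compact three-center arrangement. The forecaster assumed that boron would stand roughly equidistant from C7 and C9. The forecaster reasoned that the oxygen lone pairs would feed the empty orbital on boron. It reasoned that the shift would need that orbital to bind the migrating carbon, so the oxygen donation should raise the barrier. The forecaster thought that the difluorophenyl group on C9 would help a little. Both bonds to boron should be stretched at the saddle, with the forming B6-C9 a shade longer than the breaking B6-C7. The forecaster judged that the geometry would stay close to balanced, and that the transition state would be central.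

Now we turn to the calculation, and we take the geometry before anything else. The path starts from B6-C7 at 1.59 Å at the reactant end of the path and ends on B6-C9 at 1.60 Å at the product end of the path. Between those two structures lies the transition state, and we look at the forming bond there: the optimised structure has B6-C9 at 1.90 Å at the transition state. The forecast of 2.22 Å for B6-C9 is 0.32 Å longer than the calculated value. The breaking bond in that same structure stands at B6-C7 at 1.99 Å. The forecast of 2.18 Å for B6-C7 is 0.19 Å longer than the calculated value. The guess that the forming B6-C9 would be a shade longer than the breaking B6-C7 does not hold: B6-C9 is the shorter bond at the saddle.

Now the energies. What follows is electronic energy at ωB97M-V/def2-TZVP on geometries from B3LYP-D3(BJ)/def2-SVP in the gas phase wherever nothing else is named, with each barrier counted from the reactant at its lowest located minimum. Between the two ends of the step the calculation places a 3.8 kcal/mol reaction energy in electronic energy between the separate, relaxed molecules of the two sides at ωB97M-V/def2-TZVP//B3LYP-D3(BJ)/def2-SVP in the gas phase. How high is the climb between them? The computed answer is a barrier of 42.3 kcal/mol in electronic energy above the reactant at its lowest located minimum at ωB97M-V/def2-TZVP//B3LYP-D3(BJ)/def2-SVP in the gas phase. The blind forecast of 30.0 kcal/mol for the barrier in electronic energy above the reactant at its lowest located minimum at ωB97M-V/def2-TZVP//B3LYP-D3(BJ)/def2-SVP in the gas phase lies 12.3 kcal/mol under the calculated value.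

We have the height, so let us go back to the structure at the top and ask where the electrons are. Bond orders are Wiberg bond orders in the IAO basis and charges are IAO charges, at B3LYP-D3(BJ)/def2-SVP. Boron itself shows B6 with a charge of 0.50 e at the reactant end of the path and B6 with a charge of 0.51 e at the transition state. The carbon that boron leaves shows C7 with a charge of -0.41 e at the reactant end of the path and C7 with a charge of -0.33 e at the transition state. The carbon that receives boron shows C9 with a charge of -0.16 e at the reactant end of the path and C9 with a charge of -0.24 e at the transition state.

How far has each bond travelled? Around boron we find B6-C9 with a bond order of 0.46 and B6-C7 with a bond order of 0.40. Along the carbon chain we read C7-C1 with a bond order of 1.36 and C1-C9 with a bond order of 1.20. Along the path the bonds change in one stage. B6-C9 has made 50% of its change in bond order at the transition state, and B6-C7 has made 57% of its change in bond order. The two forming and breaking bonds have made 54% of their change in bond order on average.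

And the place of the transition state along the path? The blind forecast that the transition state would be central holds: the saddle point is central.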